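`c1[c:1]([CH:4]=O)[c:5]([n:2]n1-c1ccccc1)-[c:8]1[cH:6]ccc[c:3]1O`, molecule A, is my first one: start at the phenyl ring, cross to the pyrazole nitrogen that holds it, pass N2 and land on C5, where the bond C5-C8 carries a hydroxyphenyl ring. OrbMol v2 (a neural network potential) supplied both energies and geometries. Next to the axis of molecule A, C1 bears an acyl carbon, N2 is bare, C3 bears a hydroxy group and C6 bears a hydrogen. In each the step is the passage of two linked aromatic rings through a common plane. In the flat form of molecule A C1 lines up with C6, and N2 with C3, and the angle between the two ring planes of molecule A is about 30° at the outset, 1° at the top and about 30° at the finish. Where C1 of molecule A passes C6, the nearest approach is H4···H6 at 1.83 Å.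

On to `O[C:18](=O)[c:17]1[c:16](-[n:12]2[c:9]([C:15](=[O:10])Nc3ccc(cc3)/C(N3CCCC3)=N/[H])cc([n:14]2)C)[cH:13]c2c(cccc2)c1`, molecule B: walk from the pyrrolidine ring through the amidine carbon and along the benzene ring to the amide with its carbonyl C15-O10, then over C9 of the methylpyrazole to N12, whose bond N12-C16 reaches a naphthalene ring with a carboxylic acid at C17. Next to the axis of molecule B, C17 bears an acyl carbon, C13 bears a hydrogen, C9 bears an acyl carbon and N14 is bare. Going through the plane brings C9 of molecule B past C13 and N14 past C17, and the angle between the two ring planes of molecule B moves from about 65° through 3° at the top to about 70°. The group joined through C9-C15 of molecule B turns as well, and the group joined through C17-C18 of molecule B turns as well. Where C9 of molecule B passes C13, the nearest approach is O10···H13 at 2.20 Å.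

Then `c1(-c2ccc3[n:24]([c:27](-[c:21]4[c:22](ccc[cH:23]4)C(=O)[NH:26]c4ncccc4)[n:20]c3c2)C(C)(C)[CH3:25])cnc(N)nc1`, molecule C: from the aminopyrimidine ring, go across the benzene half of the benzimidazole to N24, which carries a tert-butyl group, and on to C27, whose bond C27-C21 reaches a benzene ring with an amide at C22, the amide nitrogen holding H26 and a pyridine ring. Of the four atoms beside the axis of molecule C, N20 is bare, N24 bears a branched alkyl carbon, C23 bears a hydrogen and C22 bears an acyl carbon. Going through the plane brings N24 of molecule C past C23 and N20 past C22, and the twist of one ring against the other of molecule C reads 1° at the top, against about 75° at the outset and about 70° at the finish. Where N24 of molecule C passes C23, H25···H23 closes to 1.95 Å at the top. The distance H26···N20 of molecule C is 2.3 Å at the outset, 2.9 Å at the top and 3.1 Å at the finish. The potential mimics ωB97M-V in def2-TZVPD.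

How do the barriers rank? The scale is gas-phase electronic energy, from the first minimum. The calculation shows a 1.7 kcal/mol barrier for molecule A. Each barrier comes from one starting conformer only. End minus start of molecule A is 0.3 kcal/mol, too little to call one the lower. Next comes a barrier of 8.9 kcal/mol for molecule B. The end of molecule B lies at 0.9 kcal/mol against the start, which counts as level. The set ends on a barrier of 14.2 kcal/mol for molecule C. One saddle point was found per molecule, and others may exist. The second minimum of molecule C sits 2.6 kcal/mol above the first. Ranked by rising barrier: molecule A, molecule B, molecule C. Now look back at the drawings and compare what flanks each axis. These are different molecules, so a gap in barrier need not come from the axis alone.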